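The drawing to start from is `c1ccc([C:1]#[N+:2][S-:4])cc1.c1cc([CH:6]=[CH2:3])co1>>c1ccc([C:1]2=[N:2][S:4][CH2:3][C@@H:6]2c2ccoc2)cc1`. On one partner, C1 carries a phenyl ring and is triple-bonded to N2, which bears the positive charge, and S4, bonded to N2, bears the negative charge. On the other partner, C6 carries a furan ring and is double-bonded to C3, a bare methylene end. Each reacting carbon of the ring-bearing kind, C1 and C6, therefore has a ring group right on it, while C3 has only hydrogens. Two bonds form: C1-C6 and S4-C3. C6-C3 drops to a single bond. In the product, C1 and N2 are joined by a double bond, and a five-membered ring holds C1, N2, S4, C3 and C6, with the phenyl ring on C1 and the furan ring on C6.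

As drawn, from left to right, this step is a 1,3-dipolar cycloaddition of a nitrile sulfide to an alkene.

As a chemist who has to decide what to trust, I have two questions. How high is the barrier to this step, and how much energy comes out of it? And what happens to those numbers when the structures stay put and only the level changes?

The saddle point and the minima on both sides were optimised at B3LYP-D3(BJ)/def2-SVP, and every other level here is a single point on those geometries. From here on, here the level is B3LYP-D3(BJ)/def2-SVP in the gas phase, energies are told in electronic energy and a barrier is measured from the separated molecules, save where something else is named. The calculation finds a barrier of 4.5 kcal/mol above the separated molecules, in electronic energy at B3LYP-D3(BJ)/def2-SVP in the gas phase. Across the step stands a reaction energy that comes to -41.1 kcal/mol between the separate, relaxed molecules of the two sides, in electronic energy at B3LYP-D3(BJ)/def2-SVP in the gas phase.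

The first stop is B3LYP/def2-SVP, on those same structures. The climb comes out as a barrier of 16.6 kcal/mol above the separated molecules, in electronic energy at B3LYP/def2-SVP//B3LYP-D3(BJ)/def2-SVP in the gas phase. Beside it comes a reaction energy that comes to -30.5 kcal/mol between the separate, relaxed molecules of the two sides, in electronic energy at B3LYP/def2-SVP//B3LYP-D3(BJ)/def2-SVP in the gas phase. In electronic energy in the gas phase, the change from B3LYP-D3(BJ)/def2-SVP to B3LYP/def2-SVP//B3LYP-D3(BJ)/def2-SVP raises the barrier, counted from the separated molecules, by 12.1 kcal/mol.

Next, one basis set after another. What does B3LYP-D3(BJ)/6-31G(d) make of the step? Its answer is a barrier of 4.5 kcal/mol above the separated molecules, in electronic energy at B3LYP-D3(BJ)/6-31G(d)//B3LYP-D3(BJ)/def2-SVP in the gas phase, and with it goes a reaction energy that comes to -42.1 kcal/mol between the separate, relaxed molecules of the two sides, in electronic energy at B3LYP-D3(BJ)/6-31G(d)//B3LYP-D3(BJ)/def2-SVP in the gas phase. In electronic energy in the gas phase, the change from B3LYP-D3(BJ)/def2-SVP to B3LYP-D3(BJ)/6-31G(d)//B3LYP-D3(BJ)/def2-SVP moves the barrier, counted from the separated molecules, by 0.0 kcal/mol: the two values count as about the same.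

And B3LYP-D3(BJ)/def2-TZVP? Here the step has a barrier of 7.1 kcal/mol above the separated molecules, in electronic energy at B3LYP-D3(BJ)/def2-TZVP//B3LYP-D3(BJ)/def2-SVP in the gas phase, along with a reaction energy that comes to -37.5 kcal/mol between the separate, relaxed molecules of the two sides, in electronic energy at B3LYP-D3(BJ)/def2-TZVP//B3LYP-D3(BJ)/def2-SVP in the gas phase. In electronic energy in the gas phase, the change from B3LYP-D3(BJ)/def2-SVP to B3LYP-D3(BJ)/def2-TZVP//B3LYP-D3(BJ)/def2-SVP raises the barrier, counted from the separated molecules, by 2.6 kcal/mol.

Two levels remain, each with a functional and a basis set of its own. Take M06-2X/6-311+G(d,p). The step there has a barrier of 7.8 kcal/mol above the separated molecules, in electronic energy at M06-2X/6-311+G(d,p)//B3LYP-D3(BJ)/def2-SVP in the gas phase, and the two sides stand apart by a reaction energy that comes to -45.1 kcal/mol between the separate, relaxed molecules of the two sides, in electronic energy at M06-2X/6-311+G(d,p)//B3LYP-D3(BJ)/def2-SVP in the gas phase. In electronic energy in the gas phase, the change from B3LYP-D3(BJ)/def2-SVP to M06-2X/6-311+G(d,p)//B3LYP-D3(BJ)/def2-SVP raises the barrier, counted from the separated molecules, by 3.3 kcal/mol.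

That leaves ωB97X-D/def2-TZVP. Its climb is a barrier of 10.2 kcal/mol above the separated molecules, in electronic energy at ωB97X-D/def2-TZVP//B3LYP-D3(BJ)/def2-SVP in the gas phase, paired with a reaction energy that comes to -45.9 kcal/mol between the separate, relaxed molecules of the two sides, in electronic energy at ωB97X-D/def2-TZVP//B3LYP-D3(BJ)/def2-SVP in the gas phase. In electronic energy in the gas phase, the change from B3LYP-D3(BJ)/def2-SVP to ωB97X-D/def2-TZVP//B3LYP-D3(BJ)/def2-SVP raises the barrier, counted from the separated molecules, by 5.7 kcal/mol.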